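`C[C:8](C)=[N+:2]=[N-:6].CC[C:4](C)=[S:9]`

I start with what sits on the reacting atoms. C8 carries two methyl groups and no hydrogen. C4 carries one methyl group and one ethyl group, and it is doubly bonded to S9. N2 stands between C8 and N6, and N6 is the end of the chain. The reaction as drawn is `C[C:8](C)=[N+:2]=[N-:6].CC[C:4](C)=[S:9]>>CC[C@@:4]1(C)[N:6]=[N:2][C:8](C)(C)[S:9]1`. As drawn, from left to right, this step is a 1,3-dipolar cycloaddition of a diazo compound to a thiocarbonyl group. Partner A is `C[C:8](C)=[N+:2]=[N-:6]`, which bears N2, N6 and C8, and partner B is `CC[C:4](C)=[S:9]`, which bears C4 and S9.

Now the bookkeeping. C8-S9 forms. N6-C4 forms. C8-N2 drops to a single bond. S9-C4 drops to a single bond. The five atoms C4, N6, N2, C8 and S9 close into a ring. I have two open questions. Do both new bonds form at one moment, or does one come ahead of the other? And how far has each come at the saddle point?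

I go to the transition state. The optimised structure has 2.55 Å for C8-S9 and 2.24 Å for N6-C4 at the transition state. The path ends with C8-S9 measuring 1.86 Å at the product end of the path and N6-C4 measuring 1.48 Å. Lengths alone leave me short of a measure of progress, and by bond order is meant the Wiberg bond order in the IAO basis, at B3LYP-D3(BJ)/def2-SVP. C8-S9 has made 26% of its change in bond order at the transition state, and N6-C4 has made 27% of its change in bond order. N6-C4 and C8-S9 are about equally far along at the transition state. Along the path C8-S9 and N6-C4 change together, and along the path the bonds change in one stage.

Now the bonds already present in the partners. In the calculation, the saddle point has C8-N2 with a bond order of 1.34 at the transition state, S9-C4 with a bond order of 1.54 and N2-N6 with a bond order of 2.25. Where does this point lie between reactant and product? The saddle point is early.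

Which orbital pair lies closer, the one with partner A giving or the one with partner B giving? The gap from the HOMO of partner B to the LUMO of partner A at B3LYP-D3(BJ)/def2-SVP, 4.8 eV, is larger than the gap from the HOMO of partner A to the LUMO of partner B at B3LYP-D3(BJ)/def2-SVP, 3.5 eV.

Energies come next. Energies are given in free energy (harmonic, 1 atm) at ωB97M-V/def2-TZVP//B3LYP-D3(BJ)/def2-SVP in the gas phase and a barrier is counted from the separated molecules, unless something else is named. What does it cost to bend each partner into shape? The electronic distortion energy of partner A at B3LYP-D3(BJ)/def2-SVP in the gas phase, 11.3 kcal/mol, is larger than that of partner B, 4.3 kcal/mol. Against that cost stands an electronic interaction energy of -19.4 kcal/mol between the two distorted partners at the transition state at B3LYP-D3(BJ)/def2-SVP in the gas phase.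

How high is the climb from the two molecules? I take a 13.7 kcal/mol barrier at ωB97M-V/def2-TZVP//B3LYP-D3(BJ)/def2-SVP in the gas phase, in free energy (harmonic, 1 atm), above the separated molecules. Where does the step end? The ring closes with a -23.4 kcal/mol reaction energy at ωB97M-V/def2-TZVP//B3LYP-D3(BJ)/def2-SVP in the gas phase, in free energy (harmonic, 1 atm), between the separate, relaxed molecules of the two sides.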